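Given `O=[C:1]1[CH2:2][CH:3]=[C:5](F)[C@@H:7](c2ccccc2)[O:4]1>>O=[C:1]=[O:4].F/[C:5]([CH:3]=[CH2:2])=[CH:7]/c1ccccc1`, which bonds change, and how high is the barrier?

Start with the ring of the reactant and walk round it. The ring has six members: C1, C2, C3, C5, C7 and O4, and O4 is bonded back to C1. C1 is the carbonyl carbon of a cyclic ester, so it bears an oxygen atom by a double bond outside the ring, and its two ring neighbours are O4 and C2. C2 is a methylene carbon. C3 carries one hydrogen and is joined to C5 by the ring's one carbon-carbon double bond. C5 bears the fluorine atom. Next to it stands C7, a stereocentre that carries one hydrogen and the phenyl group and is bonded to O4.

Now look at the products. Carbon dioxide holds C1, its carbonyl oxygen and O4, so that unit has to leave the ring. C2-C1 breaks. C7-O4 breaks. These two breaks cut the ring into carbon dioxide and a chain of four carbons, C2, C3, C5 and C7. Each end of that chain is left one bond short, and so is the departing unit. The drawn products settle the matter: C2-C3 rises to a double bond, C5-C7 rises to a double bond, and O4-C1 rises to a double bond. C3-C5 drops to a single bond. Count them and you find that every one of the six ring bonds changes. The chain that remains is a diene with a methylene end at C2, the fluorine atom on C5 and the phenyl group on C7. All of this belongs to one reaction step. What remains to ask is the height of its barrier.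

Energies are electronic, at B3LYP-D3(BJ)/def2-SVP; the barrier is counted from the minimum at the reactant end of the path; each number in a solvent rests on single points at the gas-phase geometries and is set against the gas phase; 0.5 kcal/mol or less counts as about the same. The calculation finds a barrier of 40.0 kcal/mol in the gas phase. With the conductor-like model, acetonitrile lowers the barrier by 3.5 kcal/mol; toluene lowers it by 1.8 kcal/mol. With SMD, acetonitrile lowers the barrier by 2.5 kcal/mol; toluene lowers it by 1.0 kcal/mol. The two continuum models part most for acetonitrile: SMD gives a barrier 1.0 kcal/mol higher than the conductor-like model. Charges are IAO charges. The labelled atoms are the six ring atoms as drawn, C1, C2, C3, O4, C5 and C7, and at them C2-C1 breaks, C7-O4 breaks, C2-C3 rises to a double bond, C5-C7 rises to a double bond, O4-C1 rises to a double bond and C3-C5 drops to a single bond. At the transition state the labelled atoms bear about as much charge, signs aside, as at the reactant end of the path: within 0.10 e. Of every 100 of the 8,461 steps computed alike whose labelled atoms bear about as much charge, signs aside, at the transition state, within 0.10 e, acetonitrile in the conductor-like model lowers the barrier in 54, leaves it about the same in 33 and raises it in 13: this step is one of the 54 with the lower barrier; in SMD acetonitrile lowers this step's barrier. B3LYP-D3(BJ)/def2-SVP puts this step's gas-phase barrier too low: on the same geometries ωB97M-V/def2-TZVP gives 47.8 kcal/mol.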